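`C[Si:5](C)(c1ccc(C#N)cc1)[CH2:8][C:9]#[N:2]`

Start with what hangs on silicon. Si5 carries two methyl groups and an aryl ring with a cyano group para to silicon, and its fourth bond goes to the methylene carbon C8. C8 is joined to C9, the nitrile carbon, and C9 is triple-bonded to N2. The step as drawn is `C[Si:5](C)(c1ccc(C#N)cc1)[CH2:8][C:9]#[N:2]>>C[Si:5](C)(c1ccc(C#N)cc1)[N:2]=[C:9]=[CH2:8]`.

The step drawn here, read from left to right, is a 1,3 shift of silicon from carbon to nitrogen in alpha-silyl nitriles.

Si5-N2 forms and Si5-C8 breaks; C9-N2 drops to a double bond and C8-C9 rises to a double bond.

From these structures alone, a cyclic transition state holding Si5, C8, C9 and N2 would be the natural thing to draw. The forecaster reasoned that the two bonds at silicon would change together because silicon could form the new bond while the old one was still partly intact. The nitrile should have to bend strongly to bring N2 toward silicon. The forecaster expected that bending and the strength of the bond to C8 to count most in the barrier, and it expected the cyano group on the ring to ease the attack of nitrogen on silicon only slightly. The cyclic geometry should force both partial bonds to a similar degree, so the transition state should sit near the middle of the path. The forecaster expected the path to run in a single stage, with no shoulder.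

Now for the calculation, and the terms it is read in. For the energies, unless something else is named, an energy here is an electronic energy at B3LYP-D3(BJ)/def2-SVP in the gas phase and a barrier is counted from the minimum at the reactant end of the path. For the bonds, the charges are IAO charges and the bond orders are of Wiberg's kind, in the IAO basis.

Where does the transition state lie? The transition state comes at 45% of the stretch of the path in which the bonds change. For N2, Si5 and C8 at that point, 45% of the way along the stretch of the path in which the bonds change, the electronic energy at B3LYP-D3(BJ)/def2-SVP in the gas phase lies 54.5 kcal/mol above the minimum at the reactant end of the path; Si5-N2 measures 2.25 Å (bond order 0.22), Si5-C8 measures 2.50 Å (0.22).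

How high is the climb to that point? The calculation gives a barrier that comes to 52.5 kcal/mol above the minimum at the reactant end of the path, in electronic energy at ωB97M-V/def2-TZVP//B3LYP-D3(BJ)/def2-SVP in the gas phase, and beside it a barrier that comes to 54.5 kcal/mol above the minimum at the reactant end of the path, in electronic energy at B3LYP-D3(BJ)/def2-SVP in the gas phase. The blind forecast of 37.0 kcal/mol for the barrier in electronic energy above the minimum at the reactant end of the path at B3LYP-D3(BJ)/def2-SVP in the gas phase lies 17.5 kcal/mol under the calculated value.

Next, the position of that saddle point. The blind forecast that the transition state would be central holds: early or late is judged here by the bond orders: on average the two forming and breaking bonds have come 50% of their way at the transition state (early under 40%, late over 60%), which makes it central; the place on the way, in per cent of the stretch, is a second measure.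

Do Si5-C8 and Si5-N2 change together or one after the other? The blind forecast that the two bonds would change together along the path is one that the numbers lean against: the bond orders put the breaking of Si5-C8 ahead of the forming of Si5-N2, though the lead is not wide enough on every measure for a firm call.

As for the shape of the whole path, the forecast that the path would run in one stage holds: the path has a single stage.

The atoms to look at once more are N2, Si5 and C8, this time on the far side of the saddle point. 99% of the way along the stretch of the path in which the bonds change, the electronic energy at B3LYP-D3(BJ)/def2-SVP in the gas phase lies 17.6 kcal/mol above the minimum at the reactant end of the path; Si5-N2 measures 1.81 Å (bond order 0.72), Si5-C8 measures 3.36 Å (0.03).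

At 99% of that stretch the path is not yet at its end: the energy there lies 10.7 kcal/mol above the minimum at the product end of the path. The calculation finds a reaction energy of 6.9 kcal/mol between the minima at the two ends of the path, in electronic energy at B3LYP-D3(BJ)/def2-SVP in the gas phase.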